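The forecaster could see the two structures, the bonds that change, the level and the medium, and it could see no number of the calculation. The step as drawn runs `COC(=O)[C:10](OC(C)=O)=[CH2:4].FC(F)(F)[C:5](=[O:2])[O:9][OH:6]>>COC(=O)[C@:10]1(OC(C)=O)[CH2:4][O:6]1.FC(F)(F)[C:5]([OH:2])=[O:9]`.

The step drawn here, read from left to right, is an epoxidation of an alkene by a peracid (the Prilezhaev reaction).

Partner A is `[CH2:4]=[C:10](OC(C)=O)C(=O)OC`, which bears C4 and C10, and partner B is `[O:2]=[C:5]([O:9][OH:6])C(F)(F)F`, which bears H6, O2, C5, O6 and O9. C4 is the methylene end of the double bond, and C10 carries the ester group and the acetoxy group. O6 is the terminal oxygen of the peroxy group and holds H6, O9 links O6 to C5, and O2 is the carbonyl oxygen on C5. Three bonds form: C4-O6, C10-O6 and H6-O2. Two break: O6-H6 and O6-O9. C4-C10 drops to a single bond, C5-O2 drops to a single bond, and O9-C5 rises to a double bond.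

How high should the barrier be? The forecaster reasoned that the trifluoromethyl group would make the peroxy oxygen strongly electrophilic and the departing carboxylate a very good leaving group. It reasoned that this should lower the barrier. The ester group on C10 was thought to withdraw electrons and slow the attack. The acetoxy group on the same carbon was thought to donate into the double bond. The forecaster judged that partner A would be an alkene of roughly ordinary nucleophilicity. The forecaster inferred one figure for the barrier from that balance.

What should the transition state look like? The forecaster reasoned that C10 could bear partial positive charge through the acetoxy oxygen. It reasoned that the two substituents on C10 should make the bond to that carbon lag. The bond to the methylene carbon C4 was thought to be the shorter of the two, and the forecaster guessed a length for each. The forecaster pictured the oxygen-oxygen bond only partly stretched and the carbon-oxygen bonds still beyond their final lengths. It concluded that the transition state would sit in the middle of the path.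

How high does the calculation put the step? The level is ωB97M-V/def2-TZVP//B3LYP-D3(BJ)/def2-SVP in the gas phase, the energies are given in electronic energy and a barrier is counted from the separated molecules, unless something else is named. Between the two sides of the reaction stands a reaction energy that comes to -53.1 kcal/mol between the separate, relaxed molecules of the two sides, in electronic energy at ωB97M-V/def2-TZVP//B3LYP-D3(BJ)/def2-SVP in the gas phase. Each partner pays for its new shape, and then the two interact: the 4.6 kcal/mol of electronic energy to distort partner A, the 23.1 kcal/mol of electronic energy to distort partner B and the electronic interaction energy of -18.9 kcal/mol between them add up to the barrier of 8.8 kcal/mol in electronic energy above the separated molecules at B3LYP-D3(BJ)/def2-SVP in the gas phase. The electronic distortion energy of partner A at B3LYP-D3(BJ)/def2-SVP in the gas phase, 4.6 kcal/mol, is smaller than that of partner B, 23.1 kcal/mol. For the step as a whole, the calculation gives a 21.5 kcal/mol barrier above the separated molecules, in electronic energy at ωB97M-V/def2-TZVP//B3LYP-D3(BJ)/def2-SVP in the gas phase. The blind forecast of 12.0 kcal/mol for the barrier in electronic energy above the separated molecules at ωB97M-V/def2-TZVP//B3LYP-D3(BJ)/def2-SVP in the gas phase came out 9.5 kcal/mol too low.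

Now the distances at the saddle point. At the methylene end, the optimised structure has a C4-O6 distance of 2.06 Å at the transition state. The forecast of 2.02 Å for C4-O6 came out 0.04 Å too short, which counts as a hit.

At C10 the same structure carries a C10-O6 distance of 2.28 Å. The forecast of 2.35 Å for C10-O6 came out 0.07 Å too long, which counts as a hit.

What of the other bonds? Along O6-O9 the path runs from an O6-O9 distance of 1.43 Å at the reactant end of the path to an O6-O9 distance of 1.80 Å at the transition state. For the hydrogen H6, O6-H6 at the transition state, 0.99 Å, is shorter than H6-O2, 1.74 Å.

Which way does charge run between the partners? The charges are IAO charges and the bond orders are of Wiberg's kind, in the IAO basis, at B3LYP-D3(BJ)/def2-SVP. The gap from the HOMO of partner B to the LUMO of partner A at B3LYP-D3(BJ)/def2-SVP, 7.3 eV, is larger than the gap from the HOMO of partner A to the LUMO of partner B at B3LYP-D3(BJ)/def2-SVP, 5.9 eV. Charge passes from one partner to the other: partner A has given up 0.32 e of charge at the transition state, and partner B has taken up 0.32 e of charge at the transition state.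

In what sequence do the bonds move? The path runs in two stages through a single transition state, with no minimum between them. On the alkene, along the path C4-O6 changes before C10-O6. On the peroxy side, along the path O6-O9 changes before H6-O2, and along the path H6-O2 and O6-H6 change together.

How far has each bond come at the saddle point? At the alkene, C4-O6 has made 35% of its change in bond order at the transition state, and C10-O6 has made 18% of its change in bond order. For the peroxy link, O6-O9 has made 44% of its change in bond order. Across the two bonds of the hydrogen, H6-O2 has made 15% of its change in bond order, while O6-H6 has made -1% of its change in bond order. The several forming and breaking bonds have made 22% of their change in bond order on average. The blind forecast that the transition state would be central does not hold: the saddle point is early.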